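What the forecaster had to go on was the drawn reaction, `Br[C:6]#[N+:7][O-:9].CC(C)C(=O)[CH:8]=[CH2:1]>>CC(C)C(=O)[C@@H:8]1[C:6](Br)=[N:7][O:9][CH2:1]1`, together with the list of bonds that change, the method and the medium. It had no energy, no length and no bond order from any calculation. Anyone can read the same outline from the drawing. Partner A is `[O-:9][N+:7]#[C:6]Br`, which bears C6, N7 and O9, and partner B is `[CH2:1]=[CH:8]C(=O)C(C)C`, which bears C1 and C8. C6 carries the bromine, and C8 carries the isobutyryl group, while C1 is the free methylene end of the alkene. C6-C8 forms and O9-C1 forms, and the product is a ring of five atoms in which the ketone-bearing carbon sits next to the bromine-bearing carbon.

From there the forecaster reasoned toward a barrier. It reasoned that the ketone would make the alkene a good acceptor for the three-atom partner. The bromine was expected to draw the frontier orbitals of the two molecules closer. The forecaster judged that both molecules would have to deform only mildly on the way up, and that the climb should therefore be an easy one. The s-cis shape of the enone was not expected to add to the cost.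

For the two new bonds the forecaster argued from polarity. It mistook the carbon end of the three-atom partner for the more nucleophilic end, which in a nitrile oxide is the oxygen. On that mistaken premise the carbon-carbon bond should run ahead of the carbon-oxygen bond, and the forecaster expected it to be the shorter of the two at the saddle point. Both contacts were expected to stand well beyond their final lengths, and the alkene was pictured as only slightly bent out of shape, so the forecaster guessed an early transition state.

Now the calculation, starting with the geometry. The reacting atoms form a ring of five atoms at the saddle point, with the enone s-cis. In the optimised structure one finds C6-C8 measuring 2.32 Å at the transition state, against C6-C8 measuring 1.52 Å at the product end of the path. The blind forecast of 2.18 Å for C6-C8 at the transition state came out 0.14 Å too short, which counts as a hit. The other new contact appears as O9-C1 measuring 2.25 Å, on its way to O9-C1 measuring 1.45 Å at the product end of the path. For this bond, the blind forecast of 2.42 Å for O9-C1 at the transition state came out 0.17 Å too long. The guess that C6-C8 would be the shorter of the two contacts at the saddle point did not hold.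

How far have the bonds come by that point? One convention is needed for this: bond orders are Wiberg bond orders in the IAO basis and charges are IAO charges, at B3LYP-D3(BJ)/def2-SVP. Counted that way, C6-C8 has covered 24% of the way to its product bond order at the transition state, and O9-C1 has covered 26% of the way to its product bond order. The alkene bond keeps a bond order of 1.62 for C8-C1. As for the sequence, along the path O9-C1 and C6-C8 change together, and the calculation assigns a synchronicity of 0.97 at the transition state. On the position of the saddle point, the blind forecast that the transition state would be early holds: the saddle point is early.

That leaves the energies, and their convention comes with them: barriers are counted from the separated molecules; unless something else is named they are given in electronic energy, in the gas phase, at ωB97M-V/def2-TZVP//B3LYP-D3(BJ)/def2-SVP. A split of the climb into its parts is available at the level of the geometry: the 14.7 kcal/mol of electronic energy to distort partner A, the 2.9 kcal/mol of electronic energy to distort partner B and the electronic interaction energy of -14.2 kcal/mol between them add up to the barrier of 3.4 kcal/mol in electronic energy above the separated molecules at B3LYP-D3(BJ)/def2-SVP in the gas phase. The ring closure itself comes with a reaction energy in electronic energy between the separate, relaxed molecules of the two sides at ωB97M-V/def2-TZVP//B3LYP-D3(BJ)/def2-SVP in the gas phase that comes to -55.1 kcal/mol. With the energy refined on the same geometry, the calculation arrives at a barrier of 8.3 kcal/mol in electronic energy above the separated molecules at ωB97M-V/def2-TZVP//B3LYP-D3(BJ)/def2-SVP in the gas phase. The blind forecast of 11.0 kcal/mol for the barrier in electronic energy above the separated molecules at ωB97M-V/def2-TZVP//B3LYP-D3(BJ)/def2-SVP in the gas phase came out 2.7 kcal/mol too high.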